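For the step `C[C:8]#[C:1]C.COc1cccc([S:2][OH:5])c1>>COc1cccc([S@:2](/[C:1](C)=[CH:8]/C)=[O:5])c1`, in which partner A is `C[C:8]#[C:1]C`, which bears C1 and C8, and partner B is `COc1cccc([S:2][OH:5])c1`, which bears S2, H5 and O5, which bonds change, how far has each come at the transition state, and how high is the barrier?

The answer opens with the frontier orbitals, where the calculation places the HOMO of partner A at -6.8 eV at B3LYP-D3(BJ)/def2-SVP and the LUMO of partner A at 1.5 eV at B3LYP-D3(BJ)/def2-SVP. Partner B has the HOMO of partner B at -5.8 eV at B3LYP-D3(BJ)/def2-SVP and the LUMO of partner B at -0.7 eV at B3LYP-D3(BJ)/def2-SVP. Which pairing of filled and empty orbitals has the narrower gap? The gap from the HOMO of partner B to the LUMO of partner A at B3LYP-D3(BJ)/def2-SVP, 7.3 eV, is larger than the gap from the HOMO of partner A to the LUMO of partner B at B3LYP-D3(BJ)/def2-SVP, 6.1 eV.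

As drawn, from left to right, this step is a syn addition of a sulfenic acid to an alkyne over five centres, giving the vinyl sulfoxide.

Now the structures. C1 and C8 are the two alkyne carbons, and each bears a methyl group. S2 stands on the aromatic ring, which also carries a methoxy group in the meta position, and S2 holds O5, which in turn holds H5. Two bonds form, C8-H5 and C1-S2, and one breaks, O5-H5. C8-C1 is drawn triple on the left and double on the right, and S2-O5 is drawn single on the left and double on the right. Three questions are open. How far has each bond travelled at the saddle point? Does H5 move as a unit between O5 and C8? Which partner gives up electrons?

The optimised saddle point has lengths of 1.38 Å for C8-H5 and 2.45 Å for C1-S2 and 1.22 Å for O5-H5 at the transition state. For scale, the path begins with O5-H5 at 0.98 Å at the reactant end of the path and closes with C8-H5 at 1.10 Å at the product end of the path and C1-S2 at 1.84 Å. To turn lengths into progress, a definition is needed: the charges are IAO charges and the bond orders are of Wiberg's kind, in the IAO basis, at B3LYP-D3(BJ)/def2-SVP. C8-H5 has made 43% of its change in bond order at the transition state, C1-S2 has made 39% of its change in bond order, and O5-H5 has made 45% of its change in bond order. On average the three forming and breaking bonds stand at 42% of their change in bond order, and the saddle point is central. Along the path the bonds change in one stage.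

Next, the hydrogen. Along the path O5-H5 and C8-H5 change together. The saddle point has a single imaginary frequency of 1168i cm-1, and of the stretching of the three forming and breaking bonds in the imaginary mode, C8-H5 makes up 50%. In the same mode, of the stretching of the three forming and breaking bonds in the imaginary mode, O5-H5 makes up 50%.

As for the flow of electrons, partner B has given up 0.06 e of charge at the transition state, and partner A has taken up 0.06 e of charge at the transition state.

Energies come last. For these, the setting, unless another is named: free energy (low modes after Grimme, 1 atm), M06-2X/def2-TZVP//B3LYP-D3(BJ)/def2-SVP, the gas phase, with a barrier measured from the separated molecules. What does it cost to bend each partner into shape, and what does their contact pay back? The 18.9 kcal/mol of electronic energy to distort partner A, the 25.8 kcal/mol of electronic energy to distort partner B and the electronic interaction energy of -35.2 kcal/mol between them add up to the barrier of 9.5 kcal/mol in electronic energy above the separated molecules at B3LYP-D3(BJ)/def2-SVP in the gas phase.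

How high is the barrier? The calculation gives a barrier of 28.3 kcal/mol at M06-2X/def2-TZVP//B3LYP-D3(BJ)/def2-SVP in the gas phase, in free energy (low modes after Grimme, 1 atm), above the separated molecules.

Where does the step end? The computed balance is a -8.3 kcal/mol reaction energy at M06-2X/def2-TZVP//B3LYP-D3(BJ)/def2-SVP in the gas phase, in free energy (low modes after Grimme, 1 atm), between the separate, relaxed molecules of the two sides.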